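`N#Cc1ccc([N:2]=[N+:4]=[N-:8])cc1.C1CC1[C:6]#[CH:1]>>N#Cc1ccc(-[n:2]2[n:4][n:8][cH:1][c:6]2C2CC2)cc1`
`N#Cc1ccc([N:2]=[N+:4]=[N-:8])cc1.c1csc([C:6]#[CH:1])c1>>N#Cc1ccc(-[n:2]2[n:4][n:8][cH:1][c:6]2-c2cccs2)cc1`
Each of the two reactions drawn here, read from left to right, is a 1,3-dipolar cycloaddition of an azide to an alkyne.

The single change between the two structures is the group on C6. The cyclopropyl member carries a cyclopropyl group there, a saturated ring of three carbon atoms. The 2-thienyl member carries a 2-thienyl group, a ring of four carbon atoms and one sulfur atom, joined to C6 through the ring carbon next to sulfur. In both members C6 is an alkyne carbon, and the changed group stands directly on this atom, which gains a new bond in the reaction. The other alkyne carbon, C1, bears a hydrogen atom, and each alkyne is terminal. Both members share one azide: a benzene ring with a cyano group para to the azide group. Its three nitrogen atoms run in the chain N2, N4, N8, with N2 bound to the benzene ring and N8 at the free end; N4 carries a formal positive charge and N8 a formal negative charge. Two bonds form in each reaction: N2-C6 and N8-C1. No bond breaks as drawn. C6-C1, a triple bond in the alkyne, is a ring bond in the product. Each product is a triazole, a ring of five atoms in the sequence N2, N4, N8, C1, C6. In it N2 bears the cyanophenyl ring, C1 bears hydrogen, and C6 bears the cyclopropyl or 2-thienyl group, on the ring position neighbouring N2.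

One set of geometries, from B3LYP-D3(BJ)/def2-SVP, serves both levels; gaps of 1.0 kcal/mol or less are left uncalled; all barriers here are electronic energies in the gas phase; for either member a barrier is the height above the separated molecules. At B3LYP-D3(BJ)/def2-SVP the calculation gives 12.5 kcal/mol for the cyclopropyl member and 11.1 kcal/mol for the 2-thienyl member, a gap of 1.4 kcal/mol with the 2-thienyl member as the lower. The barriers at B3LYP-D3(BJ)/def2-TZVP are 15.7 kcal/mol for the cyclopropyl member and 14.6 kcal/mol for the 2-thienyl member; the 2-thienyl member's is the lower by 1.1 kcal/mol. With the change of level the cyclopropyl member's barrier moves by +3.2 kcal/mol and the 2-thienyl member's by +3.5 kcal/mol; with its sign, as the 2-thienyl member's barrier less the cyclopropyl member's, the gap reads -1.4 kcal/mol and then -1.1 kcal/mol: a move of 0.3 kcal/mol. Among 697 counted pairs that 504 reactions of the class form, by size, the median move is 3.9 kcal/mol for a barrier and 0.3 kcal/mol for a gap, and eight gaps of ten move by 0.7 kcal/mol or less; of the 370 pairs with a called gap at B3LYP-D3(BJ)/def2-SVP the order is the same at B3LYP-D3(BJ)/def2-TZVP for 296, the other way round for 1 and too close to call for 73; this pair is among those counted. For a further pair of this class, take the gap at B3LYP-D3(BJ)/def2-SVP as the estimate of the gap at B3LYP-D3(BJ)/def2-TZVP, usually to within 0.7 kcal/mol; the barriers themselves move at least twice as far: 3.9 kcal/mol in the median against 0.3 kcal/mol; these numbers are on the change of level alone, not on how true either level is. The gap of this pair moves by 0.3 kcal/mol, which lies within the 0.7 kcal/mol that covers eight cases of ten; the 2-thienyl member has the lower barrier at B3LYP-D3(BJ)/def2-SVP and at B3LYP-D3(BJ)/def2-TZVP alike: the order holds.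

How often such an estimate holds was counted on some computed cases of the class; for further cases it may hold less often.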